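Which bonds have to be made and broken in `CC[C:9]([N-:3][N+:7]#[C:5]C)=[O:2]>>CC[c:9]1[n:3][n:7][c:5](C)[o:2]1`, and what barrier does this step carry? As drawn, from left to right, this step is a ring closure of an N-acyl nitrile imine to a 1,3,4-oxadiazole.

One bond has to be made, C5-O2, and no bond has to be broken outright; three further bonds change their order. The reactant is an open chain of five heavy atoms, linked in the order O2, C9, N3, N7, C5. O2 is a carbonyl oxygen, doubly bonded to C9 and joined to nothing else. C9 bears an ethyl group and is singly bonded to N3. N3 carries the formal negative charge, has C9 and N7 as its two neighbours and bears no hydrogen. N7 carries the formal positive charge and is triply bonded to C5. C5 has a methyl group as its other neighbour and stands at the end of the chain opposite O2. The two ends of the chain are therefore O2 and C5, and neither bears a hydrogen.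

C5-O2 closes between these two ends. In the same step C9-O2 drops to a single bond, N3-C9 rises to a double bond, and C5-N7, a triple bond as drawn, drops to a double bond. The link between the two nitrogens is drawn single on both sides. Every atom of the reactant stands in the product, so the two structures are isomers: no hydrogen moves, and the ethyl and methyl groups stay on the carbons that bore them.

The product is a neutral five-membered ring of O2, C9, N3, N7 and C5, in which O2 now bears two carbons, C5 has three neighbours, and the two nitrogens carry no formal charge.

In this class one molecule passes through the saddle point; level, geometries and harmonic frequencies: B3LYP-D3(BJ)/def2-SVP; an ideal gas, 298.15 K, 1 atm; barriers count from the reactant at its lowest located minimum. Added here are the changes in zero-point energy and thermal enthalpy and the entropy term, which is minus the temperature times the change in entropy. The barrier goes from 6.9 kcal/mol in electronic energy to 8.2 kcal/mol in free energy: by +1.3 kcal/mol. One molecule keeps its translation and nearly all its rotation: the entropy term alone comes to +2.2 kcal/mol. Four in five of 97 counted reactions of the class show a correction from +0.4 kcal/mol to +1.4 kcal/mol, median +0.8 kcal/mol; here it lies inside that range. A margin of 0.6 kcal/mol around the electronic barrier plus 0.8 kcal/mol took in at least four in five of these reactions: keep it for a further reaction. Here: 6.9 kcal/mol plus 0.8 kcal/mol makes 7.7 kcal/mol, against 8.2 kcal/mol computed: 0.5 kcal/mol apart, inside the margin.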